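`Br[C:2]([CH:1]=[CH2:6])=[CH2:3].CC[CH:5]=[O:8]`

C6-C5 and C3-O8 are the two bonds that form in this reaction, and C5-O8, C2-C3 and C6-C1 each drop to a single bond, while C1-C2 rises to a double bond. Each of these last four is a change of order, and no link between these atoms is lost altogether.

One partner is `Br[C:2]([CH:1]=[CH2:6])=[CH2:3]`, a chain of four carbons running C3, C2, C1, C6, with two double bonds joined by a central single link. Its two ends, C3 and C6, are methylene groups that carry hydrogen and nothing else. The inner carbon C2 bears the bromine atom, and the inner carbon C1 bears one hydrogen. The bromine therefore stands on the neighbour of C3, while C1 lies between C6 and the bromine-bearing carbon.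

The other partner is propanal, `CC[CH:5]=[O:8]`, an aldehyde of three carbons. Its carbonyl carbon C5 carries one hydrogen and an ethyl group, and its carbonyl oxygen O8 carries no substituent. The ethyl group stands directly on a reacting atom.

The product is `CC[C@@H:5]1[CH2:6][CH:1]=[C:2](Br)[CH2:3][O:8]1`, a ring of six atoms, five of them carbon and one of them oxygen. Going round from the oxygen, the ring runs O8, C3, C2, C1, C6, C5 and back to O8. The bromine stays on C2, now an alkene carbon of the ring, and one atom, C3, separates that carbon from O8. C1 keeps its hydrogen and is the other alkene carbon. C3 and C6 stay methylene groups, now inside the ring. The ethyl group stays on C5, next to O8, and C5 is the one stereocentre of the product, drawn as a single mirror form. Neither the ethyl group nor the carbon-bromine bond takes part in the bond changes as drawn.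

As drawn, this reaction is a hetero-Diels-Alder reaction of a diene with a heterodienophile; a card of that class is counted over 30 such reactions that we have computed ourselves, each with a path that joins its two ends; all of them are computed here along the path that takes the endo approach, and pair a 2-substituted open-chain diene with an aliphatic aldehyde. The level is ωB97M-V/def2-TZVP//B3LYP-D3(BJ)/def2-SVP in the gas phase, the energies are electronic, and a barrier counts from the separated molecules. The card's barriers have a median of 27.0 kcal/mol; eight of ten lie between 19.1 kcal/mol and 29.4 kcal/mol. The card's test on itself: each member is left out in turn and given the median of the others; the mean absolute error is 2.6 kcal/mol, and 60% of the estimates lie within two kcal/mol. This reaction's own estimate, made without it, is 27.0 kcal/mol. The barrier from the calculation itself is 27.9 kcal/mol. That lies inside the span of the card's middle eight tenths. At 0.9 kcal/mol too low, the estimate's miss is smaller than the card's mean error of 2.6 kcal/mol. At the saddle point, for C6-C5 the card's middle eight tenths run from 2.03 Å to 2.10 Å, the card's estimate is 2.06 Å, the calculated length 2.05 Å; for C3-O8 the card's middle eight tenths run from 1.95 Å to 2.04 Å, the card's estimate is 2.00 Å, the calculated length 2.00 Å. The saddle point is central, judged by how far the bond changes have come.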